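One bond has to be made and one broken in `CO[C:8](=[CH2:2])[O:4][CH2:1][C:5]#[C:3]c1cccc([N+](=O)[O-])c1>>CO[C:8]([CH2:2][C:3](c1cccc([N+](=O)[O-])c1)=[C:5]=[CH2:1])=[O:4]`: C2-C3 is the new bond and O4-C1 is lost. As drawn, from left to right, this step is a propargyl Claisen-type [3,3]-sigmatropic rearrangement to an allene.

In the reactant, C8 carries a methoxy group and O4, and it is double-bonded to the methylene carbon C2. O4 links C8 to the methylene carbon C1, and C1 is attached to C5, one end of the triple bond C5-C3. C3 bears a phenyl ring with a nitro group in the meta position. Across the arrow, C2 stands between C8 and C3, the ester group has appeared at C8, and C1, C5 and C3 make up the allene. The methoxy group stays on C8 and the nitrophenyl ring stays on C3. The drawing therefore asks for more than the two bonds named at the outset: C8-O4 rises to a double bond, C2-C8 drops to a single bond, C1-C5 rises to a double bond, and C5-C3, a triple bond as drawn, is a double bond in the product. At the transition state the reacting atoms form a ring of six atoms, running C2, C8, O4, C1, C5, C3 and back to C2.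

The structures leave open how high the path climbs and where its transition state lies; these matters are taken in turn, from the reactant end of the path toward the product end. In what comes next, here the level is B3LYP-D3(BJ)/def2-SVP in the gas phase, energies are told in electronic energy and a barrier is measured from the minimum at the reactant end of the path, save where something else is named. Throughout, the bond orders are of Wiberg's kind, in the IAO basis.

Where on the path does the transition state lie? 36% of the stretch of the path in which the bonds change lies before the transition state. The atoms to look at there are C2, C3, O4 and C1: at 36% of the stretch of the path in which the bonds change, the electronic energy at B3LYP-D3(BJ)/def2-SVP in the gas phase is 18.7 kcal/mol above the minimum at the reactant end of the path, with C2-C3 at 2.27 Å (bond order 0.30), O4-C1 at 1.73 Å (0.57). How far have the bond changes come at the transition state? Judged by how far the bond changes have come at the transition state, 34% on average (under 40% early, over 60% late), the transition state is early; the per cent of the stretch says where it lies on the way, which is another measure. How high is the barrier? The calculation returns a barrier that comes to 18.7 kcal/mol above the minimum at the reactant end of the path, in electronic energy at B3LYP-D3(BJ)/def2-SVP in the gas phase. Right beside it stands a barrier that comes to 23.1 kcal/mol above the minimum at the reactant end of the path, in electronic energy at ωB97M-V/def2-TZVP//B3LYP-D3(BJ)/def2-SVP in the gas phase. The path runs in one stage.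

Then the eye goes back to C2, C3, O4 and C1: at 97% of the stretch of the path in which the bonds change, the electronic energy at B3LYP-D3(BJ)/def2-SVP in the gas phase is 18.6 kcal/mol below the minimum at the reactant end of the path, with C2-C3 at 1.60 Å (bond order 0.91), O4-C1 at 2.34 Å (0.05). From the point at 97% of that stretch the energy has 23.7 kcal/mol yet to fall to the minimum at the product end of the path. The step carries a -42.3 kcal/mol reaction energy between the minima at the two ends of the path, in electronic energy at B3LYP-D3(BJ)/def2-SVP in the gas phase.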